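Let us begin at the board with what the forecaster could see: the two structures, the bonds that change, the level, the medium and the question. It saw no number of the calculation. We write the step as drawn: `CCOC(=O)[C:7]#[N+:3][S-:5].COC(=O)[C:1]#[C:9]C(F)(F)F>>CCOC(=O)[c:7]1[n:3][s:5][c:9](C(F)(F)F)[c:1]1C(=O)OC`. As drawn, from left to right, this step is a 1,3-dipolar cycloaddition of a nitrile sulfide to an alkyne. Here partner A is `CCOC(=O)[C:7]#[N+:3][S-:5]`, which bears N3, S5 and C7, and partner B is `COC(=O)[C:1]#[C:9]C(F)(F)F`, which bears C1 and C9.

We read the drawing slowly. In partner A the chain runs C7, N3, S5, with a triple bond from C7 to N3, a formal plus on nitrogen and a formal minus on sulfur. C7 bears the ethyl ester. In partner B a triple bond joins C1 and C9; C1 bears the methyl ester and C9 the trifluoromethyl group. Two bonds form: C7 joins C1 and S5 joins C9. The product is a five-membered ring.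

The forecaster reasoned that the alkyne would be a good acceptor because of the ester on C1 and the trifluoromethyl group on C9. It reasoned that nitrile sulfides would be reactive dipoles with a small frontier gap, and that the ester on C7 would damp their nucleophilicity only somewhat. From that pairing the forecaster inferred a figure for the barrier above the complex of the two partners. It expected the S5-C9 contact to stay long at the saddle point because sulfur is a large atom. It expected the C7-C1 contact between two carbons to be the shorter of the two. The forecaster concluded that the transition state would be early because closing the ring would be strongly exothermic.

Now we turn to the calculation. The level is ωB97M-V/def2-TZVP//B3LYP-D3(BJ)/def2-SVP in the gas phase and the energies are given in electronic energy, unless something else is named; a barrier is counted from the complex of the two partners. Over the whole step the calculation has a reaction energy of -91.9 kcal/mol in electronic energy between the minima at the two ends of the path at ωB97M-V/def2-TZVP//B3LYP-D3(BJ)/def2-SVP in the gas phase. The path has a single stage. For the climb to the saddle point we find a 7.7 kcal/mol barrier in electronic energy above the complex of the two partners at ωB97M-V/def2-TZVP//B3LYP-D3(BJ)/def2-SVP in the gas phase. The blind forecast of 14.0 kcal/mol for the barrier in electronic energy above the complex of the two partners at ωB97M-V/def2-TZVP//B3LYP-D3(BJ)/def2-SVP in the gas phase lies 6.3 kcal/mol over the calculated value.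

What does it cost to bend each partner into the geometry of the saddle point? The electronic distortion energy of partner A at B3LYP-D3(BJ)/def2-SVP in the gas phase, 9.0 kcal/mol, and that of partner B, 9.1 kcal/mol, are about the same. Set against these stands an electronic interaction energy of -19.6 kcal/mol between the two distorted partners at the transition state at B3LYP-D3(BJ)/def2-SVP in the gas phase. Turning to the frontier orbitals of the isolated partners, the gap from the HOMO of partner A to the LUMO of partner B at B3LYP-D3(BJ)/def2-SVP, 4.4 eV, is smaller than the gap from the HOMO of partner B to the LUMO of partner A at B3LYP-D3(BJ)/def2-SVP, 6.0 eV.

Next we look at the geometry itself. The optimised saddle point has C7-C1 at 2.45 Å at the transition state. The forecast of 2.35 Å for C7-C1 is 0.10 Å shorter than the calculated value and counts as a hit. The same structure has S5-C9 at 2.62 Å. The forecast of 2.45 Å for S5-C9 is 0.17 Å shorter than the calculated value. For scale, the closed ring has C7-C1 at 1.44 Å at the product end of the path and S5-C9 at 1.73 Å.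

We need the electrons as well. Bond orders are Wiberg bond orders in the IAO basis and charges are IAO charges, at B3LYP-D3(BJ)/def2-SVP. The saddle point carries a C7-C1 bond order of 0.17 at the transition state and an S5-C9 bond order of 0.24. In the old multiple bonds we read a C7-N3 bond order of 2.20 and a C1-C9 bond order of 2.52. Across the gap between the partners, partner A has given up 0.16 e of charge at the transition state, and partner B has taken up 0.16 e of charge at the transition state.

What share of the whole change is that? C7-C1 has made 14% of its change in bond order at the transition state, and S5-C9 has made 20% of its change in bond order. On average the two forming bonds stand at 17% of their change in bond order. The blind forecast that the transition state would be early holds: this is an early transition state.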